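`CO[B:7](OC)[CH2:5]/[CH:1]=[CH:6]/Cl.FC[CH:9]=[O:8]`

The boron atom B7 of `CO[B:7](OC)[CH2:5]/[CH:1]=[CH:6]/Cl` carries two methoxy groups and is bonded to the methylene carbon C5. C5 stands next to the carbon-carbon double bond between C1 and C6, and C6, the other end of that double bond, bears a chlorine atom and one hydrogen. In `FC[CH:9]=[O:8]`, the carbonyl group joins C9 to O8, and C9 bears one hydrogen and a fluoromethyl group. The reaction as drawn is `CO[B:7](OC)[CH2:5]/[CH:1]=[CH:6]/Cl.FC[CH:9]=[O:8]>>CO[B:7](OC)[O:8][C@@H:9](CF)[C@@H:6](Cl)[CH:1]=[CH2:5]`. The step drawn here, read from left to right, is an allylboration of an aldehyde. The chlorine-bearing carbon C6 meets the carbonyl carbon C9, and C6-C9 forms. The carbonyl oxygen O8 binds to boron, so B7-O8 forms, while C5-B7 breaks. In the three-carbon chain, C1-C5 rises to a double bond and C6-C1 drops to a single bond, and O8-C9 drops to a single bond. In the product `[CH2:5]=[CH:1][C@H:6](Cl)[C@H:9](CF)[O:8][B:7](OC)OC`, C6 bears the chlorine atom, one hydrogen, the new vinyl group and C9; C9 bears O8 and the fluoromethyl group; B7 bears three oxygen atoms. Both barriers are electronic energies in the gas phase, counted from the separated molecules, on geometries from B3LYP-D3(BJ)/def2-SVP. This step's numbers are for its boat transition state, which lies above the chair. This step's barrier is 5.3 kcal/mol at B3LYP-D3(BJ)/def2-SVP and 12.6 kcal/mol at B3LYP-D3(BJ)/def2-TZVP: it moves by +7.3 kcal/mol. The 56 steps of its class computed alike show +6.6 kcal/mol in the median for that change, eight of ten between +5.6 kcal/mol and +8.1 kcal/mol: this step lies inside that span. For a next step computed alike expect the barrier at B3LYP-D3(BJ)/def2-TZVP within 1.5 kcal/mol of its barrier at B3LYP-D3(BJ)/def2-SVP plus the class's median: eight of ten or more of the counted steps lay inside. Left as it stands, this step's 5.3 kcal/mol at B3LYP-D3(BJ)/def2-SVP lies 7.3 kcal/mol from its barrier at B3LYP-D3(BJ)/def2-TZVP; with the median added the sum reads 11.9 kcal/mol and misses by 0.7 kcal/mol: within the allowance. This step is itself among the 56 steps counted.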